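What can be trusted before any number arrives? The drawing. `C[C:8]1=[C:1](c2ccco2)[CH2:3][S:7](=O)(=O)[CH2:9]1` is a five-membered ring in which the sulfur S7, bearing its two oxygens, sits between the methylene carbons C3 and C9. The ring double bond joins C1 and C8. C1 carries a furan ring and is bonded to C3; C8 carries a methyl group and is bonded to C9. Both substituents therefore stand on the alkene carbons, each one atom away from a methylene that is bonded to sulfur.

What has to happen is just as legible. C3-S7 and C9-S7 break, and the sulfur leaves as sulfur dioxide, `O=S=O`. C3-C1 and C8-C9 each rise to a double bond, while C1-C8 drops to a single bond, and the ring has opened to the diene `C=C(C)C(=C)c1ccco1`.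

Now the doubts begin. The saddle point of this step and the minima on both sides were optimised at B3LYP-D3(BJ)/def2-SVP, and the other two levels, M06-2X/6-31G(d) and PBE0-D3(BJ)/def2-SVP, are single-point energies on those structures. How high is the barrier at each level? How far apart do the levels put it? And what does each give for the reaction energy?

The terms have to be fixed ahead of any figure: energies are given in electronic energy at B3LYP-D3(BJ)/def2-SVP in the gas phase, unless something else is named, and a barrier is counted from the reactant at its lowest located minimum.

Start with the differences, one single-point level at a time. Going from B3LYP-D3(BJ)/def2-SVP to M06-2X/6-31G(d)//B3LYP-D3(BJ)/def2-SVP, in electronic energy in the gas phase, raises the barrier, counted from the reactant at its lowest located minimum, by 10.7 kcal/mol. And the second of the two? Going from B3LYP-D3(BJ)/def2-SVP to PBE0-D3(BJ)/def2-SVP//B3LYP-D3(BJ)/def2-SVP, in electronic energy in the gas phase, raises the barrier, counted from the reactant at its lowest located minimum, by 7.9 kcal/mol.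

A shift still leaves open what the barrier itself is at each level, and that must be asked separately. Keeping the structures of the saddle point and of the minima on both sides as B3LYP-D3(BJ)/def2-SVP gave them, the barrier in electronic energy above the reactant at its lowest located minimum in the gas phase is 22.2 kcal/mol at B3LYP-D3(BJ)/def2-SVP, 32.9 kcal/mol at M06-2X/6-31G(d) and 30.0 kcal/mol at PBE0-D3(BJ)/def2-SVP.

One question remains: what separates the two sides of the reaction, the ring on the left and the diene with sulfur dioxide on the right? The calculation arrives at a 12.7 kcal/mol reaction energy in electronic energy between the separate, relaxed molecules of the two sides at B3LYP-D3(BJ)/def2-SVP in the gas phase. Next stands a 19.5 kcal/mol reaction energy in electronic energy between the separate, relaxed molecules of the two sides at M06-2X/6-31G(d)//B3LYP-D3(BJ)/def2-SVP in the gas phase. The remaining figure is a 24.4 kcal/mol reaction energy in electronic energy between the separate, relaxed molecules of the two sides at PBE0-D3(BJ)/def2-SVP//B3LYP-D3(BJ)/def2-SVP in the gas phase.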